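The question is how high the barrier is when a chain of three nitrogens adds across a carbon-carbon triple bond, how long the two forming bonds are at the transition state, and what that transition state looks like.

The forecaster saw the structures, the bonds that change, the level, the medium and what was asked. It saw no number of the calculation. Partner A is `C[N+:5](=[NH:4])[NH-:9]`, which bears N4, N5 and N9, and partner B is `[CH:3]#[CH:7]`, which bears C3 and C7. As drawn, N5 carries the methyl group and the formal positive charge, N9 carries the formal negative charge, and N4 is double-bonded to N5. N4-C3 and N9-C7 form, N4-N5 drops to a single bond, and the product is a five-membered ring of N4, N5, N9, C7 and C3 with a double bond between C3 and C7.

The forecaster reasoned that partner A would be high in energy and reactive even toward an alkyne without substituents. It thought the methyl group on N5 would lower the barrier slightly. The forecaster concluded that this reactivity should keep the barrier down. The forecaster mistakenly argued that N9 should be the more nucleophilic end because of its formal negative charge, though the two NH ends are equivalent by resonance and share that charge. On that premise, it expected N9-C7 to be the shorter forming bond at the transition state. The forecaster expected N4-C3, at what it took for the neutral imino end, to be the longer one. The forecaster reasoned that a reactive partner A and a strongly exothermic reaction should shift the transition state toward the early side. It judged that the bond lengths usual for cycloadditions of this kind should still make it central.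

Now the calculation. For all that follows, energies are given in electronic energy at ωB97M-V/def2-TZVP//B3LYP-D3(BJ)/def2-SVP in the gas phase, unless something else is named, and a barrier is counted from the separated molecules. Along the computed path, the path runs in one stage. How much does each partner pay to reach its shape? The calculation assigns 13.2 kcal/mol of electronic energy to distort partner A into its transition-state shape at B3LYP-D3(BJ)/def2-SVP in the gas phase. The figure for the other molecule is 10.7 kcal/mol of electronic energy to distort partner B into its transition-state shape at B3LYP-D3(BJ)/def2-SVP in the gas phase. Next comes an electronic interaction energy of -13.3 kcal/mol between the two distorted partners at the transition state at B3LYP-D3(BJ)/def2-SVP in the gas phase.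

The height of the climb is the next thing to settle. A first figure is a 10.5 kcal/mol barrier in electronic energy above the separated molecules at B3LYP-D3(BJ)/def2-SVP in the gas phase. The figure that answers the question is a 15.1 kcal/mol barrier in electronic energy above the separated molecules at ωB97M-V/def2-TZVP//B3LYP-D3(BJ)/def2-SVP in the gas phase. The blind forecast of 13.0 kcal/mol for the barrier in electronic energy above the separated molecules at ωB97M-V/def2-TZVP//B3LYP-D3(BJ)/def2-SVP in the gas phase was 2.1 kcal/mol too low. For the step as a whole, the computed result is a reaction energy in electronic energy between the separate, relaxed molecules of the two sides at ωB97M-V/def2-TZVP//B3LYP-D3(BJ)/def2-SVP in the gas phase that comes to -51.2 kcal/mol.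

The two forming bonds come next. The optimised structure has N9-C7 at 2.06 Å at the transition state. The forecast of 2.15 Å for N9-C7 was 0.09 Å too long, which counts as a hit. The other forming bond appears as N4-C3 at 2.21 Å. The forecast of 2.30 Å for N4-C3 was 0.09 Å too long, which counts as a hit. The finished ring has N9-C7 at 1.41 Å at the product end of the path and N4-C3 at 1.44 Å.

One convention is needed for the last question: bond orders are Wiberg bond orders in the IAO basis and charges are IAO charges, at B3LYP-D3(BJ)/def2-SVP. The bond order of N4-C3 at the transition state, 0.35, is smaller than that of N9-C7, 0.41. Among the bonds already present in the two molecules, the saddle point shows a bond order of 1.36 for N4-N5 at the transition state, a bond order of 1.29 for N5-N9 and a bond order of 2.53 for C3-C7. Measured on the two new bonds, N4-C3 has covered 33% of the way to its product bond order, and N9-C7 has covered 36% of the way to its product bond order. On average the two forming bonds stand at 34% of their change in bond order. N9-C7 and N4-C3 are about equally far along at the transition state. As to the look of the transition state, the blind forecast that the transition state would be central does not hold: this is an early transition state.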